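`C/[N:2]=[N+:4](\C)[N-:9]C(=O)CC#N.N#CC[C:7]#[CH:8]`

Look at the atoms that will react and at what hangs on them. One molecule, `C/[N:2]=[N+:4](\C)[N-:9]C(=O)CC#N`, is the same in all four members: a chain of three nitrogens, N2, N4 and N9. N2 carries a methyl group. The middle nitrogen, N4, carries a methyl group and the formal plus charge. N9 carries the formal minus charge and an acyl group, a carbonyl joined to a methylene that ends in a cyano group. The other molecule is a terminal alkyne: C8 is the end carbon, with its hydrogen, and C7 is the inner carbon, with the group that varies. The four alkynes are `C#CCC#N` with a cyanomethyl group, `C#CC` with a methyl group, `C#CC(F)F` with a difluoromethyl group and `C#CC(F)(F)F` with a trifluoromethyl group.

Written out for the cyanomethyl member, the reaction is `C/[N:2]=[N+:4](\C)[N-:9]C(=O)CC#N.N#CC[C:7]#[CH:8]>>C[N:2]1[N:4](C)[N:9](C(=O)CC#N)[C:7](CC#N)=[CH:8]1`. Two bonds form in every member: N2-C8 and N9-C7. The reacting atoms make a ring of five atoms at the transition state. As drawn, N2-N4 drops to a single bond, and the triple bond of the alkyne ends as a ring double bond. In every product the hydrogen stays on C8, and C8 is bonded to N2, which keeps its methyl group.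

The change sits right on a reacting carbon. C7 ends up bonded to N9, so the varied group and the acyl group sit on neighbouring ring atoms. Every varied group is joined to C7 through one carbon, and the members fall into three sorts as drawn. The methyl group holds only carbon and hydrogen. The cyanomethyl group puts a methylene on C7, and the cyano group hangs on that methylene. The difluoromethyl and trifluoromethyl groups have their fluorines on the very carbon joined to C7, two in the one and three in the other. The ring size and the atoms that take up the new bonds are the same in all four.

What should that change do to the climb? The forecaster reasoned that the formally negative nitrogen would make the nitrogen chain the electron-rich partner. It reasoned that the highest occupied orbital of that chain would be the one to matter. The forecaster expected the barrier to fall as the alkyne became a better electron acceptor. The forecaster thought that a lower empty orbital on the triple bond would narrow the gap between the partners. The forecaster judged that the trifluoromethyl group would pull electron density hardest out of the triple bond, with the difluoromethyl group next. It judged that the cyanomethyl group would come third, with its cyano group one carbon further off and acting only inductively. The methyl group was expected to be mildly donating and to leave the alkyne the least willing acceptor. The forecaster concluded that the barriers would rise from trifluoromethyl through difluoromethyl and cyanomethyl to methyl.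

Now the climb itself. Throughout, barriers are counted from the separated molecules; unless something else is named they are given in electronic energy, in the gas phase, at ωB97M-V/def2-TZVP//B3LYP-D3(BJ)/def2-SVP. The blind forecast that the barriers would rise in the order the trifluoromethyl member, the difluoromethyl member, the cyanomethyl member and the methyl member does not hold: in rising order of the barrier in electronic energy above the separated molecules at ωB97M-V/def2-TZVP//B3LYP-D3(BJ)/def2-SVP in the gas phase: the difluoromethyl member, 7.8 kcal/mol, and the cyanomethyl member, 8.2 kcal/mol, about the same; the trifluoromethyl member, 10.4 kcal/mol; the methyl member, 12.1 kcal/mol. Across the series the calculation gives a range of 4.3 kcal/mol between the lowest and the highest value of the barrier in electronic energy above the separated molecules at ωB97M-V/def2-TZVP//B3LYP-D3(BJ)/def2-SVP in the gas phase in the series.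

How close have the atoms come when the energy peaks? For the structures that come now, by bond order is meant the Wiberg bond order in the IAO basis, by charge the IAO charge, at B3LYP-D3(BJ)/def2-SVP. The transition state is early in all four members. Start with N9-C7, the new bond at the carbon that carries the varied group. In rising order of the length of N9-C7 at the transition state: the cyanomethyl member, 2.19 Å, and the difluoromethyl member, 2.21 Å, and the trifluoromethyl member, 2.22 Å, about the same; the methyl member, 2.26 Å. Across the ring stands the new bond at the end carbon. The optimised structures have N2-C8 at 2.06 Å at the transition state of the cyanomethyl member and N2-C8 at 2.05 Å at the transition state of the methyl member. The two fluorinated members have N2-C8 at 2.07 Å at the transition state of the difluoromethyl member and N2-C8 at 2.10 Å at the transition state of the trifluoromethyl member.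

Bond orders put a share on the same two bonds. Take the cyanomethyl and methyl members. N2-C8 has made 34% of its change in bond order at the transition state of the cyanomethyl member, and N9-C7 has made 29% of its change in bond order. N2-C8 has made 35% of its change in bond order at the transition state of the methyl member, and N9-C7 has made 27% of its change in bond order. The fluorinated pair comes next. N2-C8 has made 32% of its change in bond order at the transition state of the difluoromethyl member, and N9-C7 has made 27% of its change in bond order. N2-C8 and N9-C7 are about equally far along at the transition state of the difluoromethyl member. N2-C8 has made 29% of its change in bond order at the transition state of the trifluoromethyl member, and N9-C7 has made 26% of its change in bond order. N2-C8 and N9-C7 are about equally far along at the transition state of the trifluoromethyl member.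

Now the carbon where the varied group sits: what charge does C7 carry at the transition state? In rising order of the charge on C7 at the transition state: the trifluoromethyl member, -0.09 e; the difluoromethyl member, -0.05 e; the cyanomethyl member, 0.00 e, and the methyl member, 0.02 e, about the same. Does the charge on C7 go along with the barrier here?

Among the four members, in two of the four pairs that differ in both, the lower barrier in electronic energy above the separated molecules at ωB97M-V/def2-TZVP//B3LYP-D3(BJ)/def2-SVP in the gas phase goes with the more negative charge on C7 at the transition state, in the other two with the more positive: the two do not go one way together; in one further pair the barrier differs though that charge does not.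

Now the reaction energies. All four members end in the same kind of ring, with the varied group on C7. In rising order of the reaction energy in electronic energy between the separate, relaxed molecules of the two sides at ωB97M-V/def2-TZVP//B3LYP-D3(BJ)/def2-SVP in the gas phase: the difluoromethyl member, -64.9 kcal/mol, and the cyanomethyl member, -64.3 kcal/mol, about the same; the trifluoromethyl member, -62.8 kcal/mol; the methyl member, -60.6 kcal/mol. Does the reaction energy go along with the barrier here?

Among the four members, in every pair that differs in both, the lower barrier in electronic energy above the separated molecules at ωB97M-V/def2-TZVP//B3LYP-D3(BJ)/def2-SVP in the gas phase goes with the lower reaction energy between the separate, relaxed molecules of the two sides.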